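Start with the groups that flank the single bond between the ring systems: a five-membered ring fused to a benzene ring with a pair of fluorine atoms at one end, and an isoquinoline at the other. Here is the molecule: `c1c2[c:9]([cH:1]cc1)[c:4]([cH:2]nc2)-[c:7]1[n:5]([CH3:6])c2c([n:3]1)ccc(c2F)F` The moving part is C7-C4. Around C7-C4, C9 belongs to a fused ring, C2 bears a hydrogen, N5 bears a methyl group and N3 is bare. No bond forms or breaks: this is the passage of two joined aromatic rings through a common plane. Going through the plane brings N5 past C2 and N3 past C9. Coordinates and energies are those of a neural network potential named OrbMol v2.

The forecaster read the drawing as follows. The forecaster took the methyl on N5 pressing against H2 as the main clash in the flat form drawn here, while N3 met the peri hydrogen H1 in a tight but mildly attractive contact, its lone pair being able to accept a close hydrogen. This looked like the cheaper of the flat forms, as the opposite one forced the methyl against the peri hydrogen. The fluorine beside the methyl seemed to leave the methyl little room to lean away, which pushed the cost up a little. Against that, the forecaster counted the wide exterior angles of the five-membered ring and the conjugation recovered when the rings lay flat, and judged the barrier moderate. The start was pictured as strongly twisted yet short of perpendicular, as some conjugation survived. The barrier was placed above that of a simple phenyl analogue, on account of the peri contact and the buttressing.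

Here is what the calculation gave, point by point along the turn. The angle between the two ring planes is about 55° before the turn, 0° at the transition state and about 55° after the turn. The forecast of 61° for the twist at the start was about 6° too wide. At the transition state the torsion angle N5-C7-C4-C9 comes to 180°. Now the contacts, one side of the ring pair at a time. At the transition state, where N5 meets C2, H6···H2 is down to 2.00 Å. Where N3 passes C9, N3···H1 closes to 2.10 Å in the transition state. Next come the bond itself and the angle beside it. At the transition state C7-C4 comes to 1.49 Å; it is 1.47 Å before the turn and 1.47 Å after the turn. The angle C7-C4-C9 stays at 122° throughout. Last comes the energy. Barriers start from the first minimum, as gas-phase electronic energy. The turn costs a 6.8 kcal/mol barrier. The path began from a single starting conformer. For the barrier the forecast was 6.0 kcal/mol, 0.8 kcal/mol too low. The potential mimics ωB97M-V with def2-TZVPD. For the ends of the path, one line is enough. End minus start comes to 0.1 kcal/mol, and the two count as level. The passage with N5 facing C9 was not computed.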